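Student: When somebody quotes "the barrier" for this cycloaddition, which number do they mean?

Tutor: Start with the drawn structures. In `Clc1cccc([N:4]=[N+:5]=[N-:3])c1` the nitrogen N4 carries the chlorophenyl ring, N5 sits in the middle of the azide with a formal positive charge, and N3 is the free end with the formal negative charge. In `NC(=O)[CH:9]=[CH2:7]` the carbon C9 bears the amide group, and C7 is a plain methylene end. In the step N4-C7 forms and N3-C9 forms, and C7-C9 and N4-N5 drop to single bonds. The product is `NC(=O)[C@@H:9]1[N:3]=[N:5][N:4](c2cccc(Cl)c2)[CH2:7]1`. At the saddle point the reacting atoms form a ring of five atoms, and the amide carbonyl group is s-cis to the reacting C7-C9 double bond.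

A forecaster who saw only these structures reasoned that the azide would have to bend out of its linear shape. It reasoned too that the alkene would give up its conjugation with the amide group, so the climb was expected to be that of a sluggish reaction. For the reaction energy the forecaster argued that two pi bonds would be traded for two sigma bonds, so energy should be released. It thought that the release would be held back by the partly saturated ring of the product.

Now the convention: the level is ωB97M-V/def2-TZVP//B3LYP-D3(BJ)/def2-SVP in the gas phase and the energies are given in electronic energy, unless something else is named; a barrier is counted from the separated molecules. For this saddle point the calculation gives a 16.1 kcal/mol barrier in electronic energy above the separated molecules at ωB97M-V/def2-TZVP//B3LYP-D3(BJ)/def2-SVP in the gas phase. On the height of the climb, the blind forecast of 19.0 kcal/mol for the barrier in electronic energy above the separated molecules at ωB97M-V/def2-TZVP//B3LYP-D3(BJ)/def2-SVP in the gas phase lies 2.9 kcal/mol over the calculated value. The blind forecast of -25.0 kcal/mol for the reaction energy in electronic energy between the separate, relaxed molecules of the two sides at ωB97M-V/def2-TZVP//B3LYP-D3(BJ)/def2-SVP in the gas phase lies 8.2 kcal/mol over the calculated value.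

That is one correct number among several. Walk through the kinds of energy. With the vibrations' lowest level included, the result is a 17.3 kcal/mol barrier in electronic energy with zero-point energy above the separated molecules at ωB97M-V/def2-TZVP//B3LYP-D3(BJ)/def2-SVP in the gas phase. The enthalpy of activation is the difference in enthalpy between the saddle point and the starting molecules, that is, the electronic energy with zero-point and thermal terms added. Here it comes out as a 16.8 kcal/mol barrier in enthalpy above the separated molecules at ωB97M-V/def2-TZVP//B3LYP-D3(BJ)/def2-SVP in the gas phase. The next kind is a 29.5 kcal/mol barrier in free energy (harmonic, 1 atm) above the separated molecules at ωB97M-V/def2-TZVP//B3LYP-D3(BJ)/def2-SVP in the gas phase. Treating the low modes differently, one finds a 30.9 kcal/mol barrier in free energy (low modes after Grimme, 1 atm) above the separated molecules at ωB97M-V/def2-TZVP//B3LYP-D3(BJ)/def2-SVP in the gas phase. Changing the standard state as well leaves a 29.0 kcal/mol barrier in free energy (low modes after Grimme, 1 M) above the separated molecules at ωB97M-V/def2-TZVP//B3LYP-D3(BJ)/def2-SVP in the gas phase.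

The other axis is the level of theory: keeping the structures of the saddle point and of the minima on both sides as B3LYP-D3(BJ)/def2-SVP gave them, the barrier in electronic energy above the separated molecules in the gas phase is 10.1 kcal/mol at B3LYP-D3(BJ)/def2-SVP, 8.8 kcal/mol at B3LYP-D3(BJ)/6-31G(d), 15.4 kcal/mol at M06-2X/6-311+G(d,p), 12.8 kcal/mol at PBE0-D3(BJ)/def2-TZVP and 16.1 kcal/mol at ωB97M-V/def2-TZVP. Against the level of the geometry itself, going from B3LYP-D3(BJ)/def2-SVP to M06-2X/6-311+G(d,p)//B3LYP-D3(BJ)/def2-SVP, in electronic energy in the gas phase, raises the barrier, counted from the separated molecules, by 5.3 kcal/mol. Likewise, going from B3LYP-D3(BJ)/def2-SVP to PBE0-D3(BJ)/def2-TZVP//B3LYP-D3(BJ)/def2-SVP, in electronic energy in the gas phase, raises the barrier, counted from the separated molecules, by 2.7 kcal/mol. With the other small basis, going from B3LYP-D3(BJ)/def2-SVP to B3LYP-D3(BJ)/6-31G(d)//B3LYP-D3(BJ)/def2-SVP, in electronic energy in the gas phase, lowers the barrier, counted from the separated molecules, by 1.3 kcal/mol.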